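`Clc1ccc([N:2]=[N+:5]=[N-:7])cc1.C[C:3](CC#N)=[CH2:1]`

Study notes on an azide meeting an alkene. On the azide, N2 carries the aryl ring, a benzene ring with chlorine para to that nitrogen. N5 is the middle nitrogen with the formal plus charge, and N7 is the terminal one with the formal minus charge. On the alkene, C3 carries a methyl group and a cyanomethyl arm, while C1 is a bare methylene end with two hydrogens. So the alkene has one substituted carbon and one unsubstituted carbon. The whole step as drawn: `Clc1ccc([N:2]=[N+:5]=[N-:7])cc1.C[C:3](CC#N)=[CH2:1]>>C[C@:3]1(CC#N)[N:2](c2ccc(Cl)cc2)[N:5]=[N:7][CH2:1]1`.

As drawn, from left to right, this step is a 1,3-dipolar cycloaddition of an azide to an alkene.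

Reading across the arrow, the product has a five-membered ring holding three nitrogens and two carbons, and the formal charges of the azide are gone. N2-C3 is one new bond, N7-C1 the other. C3-C1 drops to a single bond, and so does N2-N5. So the substituted alkene carbon ends up on the nitrogen that bears the aryl ring, and the methylene end ends up on the terminal nitrogen. The product keeps a double bond between N5 and N7. C3 becomes a ring carbon with four different neighbours: the methyl group, the cyanomethyl arm, N2 and C1. The chlorine and the cyano group stay as drawn on both sides of the arrow.

Open for now: the place of the transition state along the path and the height of the climb.

Conventions for these notes: unless something else is named, barriers are counted from the complex of the two partners and given in electronic energy, in the gas phase, at B3LYP-D3(BJ)/def2-SVP. Also, the bond orders are of Wiberg's kind, in the IAO basis.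

Take the atoms N2, C3, N7 and C1: once 1% of the stretch of the path in which the bonds change lies behind, the electronic energy at B3LYP-D3(BJ)/def2-SVP in the gas phase has come to 11.5 kcal/mol above the complex of the two partners; N2-C3 measures 2.57 Å (bond order 0.05), N7-C1 measures 2.54 Å (0.06).

Where does the transition state lie? The transition state is reached at 43% of the stretch of the path in which the bonds change. Judged by how far the bond changes have come at the transition state, 36% on average (under 40% early, over 60% late), the transition state is early; the per cent of the stretch says where it lies on the way, which is another measure.

How high is the climb? It comes out as a barrier that comes to 21.6 kcal/mol above the complex of the two partners, in electronic energy at B3LYP-D3(BJ)/def2-SVP in the gas phase. Beside that stands a barrier that comes to 26.6 kcal/mol above the complex of the two partners, in electronic energy at ωB97M-V/def2-TZVP//B3LYP-D3(BJ)/def2-SVP in the gas phase. The path has a single stage.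

What do N2-C3 and N7-C1 look like further on? Once 76% of the stretch of the path in which the bonds change lies behind, the electronic energy at B3LYP-D3(BJ)/def2-SVP in the gas phase has come to 8.5 kcal/mol above the complex of the two partners; N2-C3 measures 1.91 Å (bond order 0.64), N7-C1 measures 1.66 Å (0.85).

From the point at 76% of that stretch the energy has 24.1 kcal/mol yet to fall to the minimum at the product end of the path. The step has a reaction energy of -15.6 kcal/mol between the minima at the two ends of the path, in electronic energy at B3LYP-D3(BJ)/def2-SVP in the gas phase.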